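`[CH2:5]=[O+:1][O-:9].COC(=O)[C:6](SC)=[CH2:3]`

On the alkene carbon C6 sit an ester group, the methoxycarbonyl group, and a methylthio group, and C3 at the other end of the double bond is a bare methylene end; C5 of the partner is a methylene carbon as well: `[CH2:5]=[O+:1][O-:9].COC(=O)[C:6](SC)=[CH2:3]>>COC(=O)[C@@:6]1(SC)[CH2:5][O:1][O:9][CH2:3]1`

The step drawn here, read from left to right, is a 1,3-dipolar cycloaddition of a carbonyl oxide to an alkene.

What is each molecule? `[CH2:5]=[O+:1][O-:9]` is the carbonyl oxide of formaldehyde, a chain of three heavy atoms in which C5 is doubly bonded to O1, O1 bears the formal positive charge, and the terminal O9 bears the formal negative charge. `[CH2:3]=[C:6](SC)C(=O)OC` is the alkene, a substituted methyl acrylate. `COC(=O)[C:6]1(SC)[CH2:5][O:1][O:9][CH2:3]1` is one neutral molecule, a cyclic peroxide: a five-membered ring of three carbons and two oxygens, running C6, C5, O1, O9, C3 and back to C6.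

Which bonds are new on the product side? C5-C6 forms, and O9-C3 forms.

Which are gone? No bond is lost outright. C5-O1 drops to a single bond, and C6-C3 drops to a single bond as well.

What does C6 carry on the product side? It has four bonds to atoms other than hydrogen: to the ester carbon, the sulfur, C5 and C3.

One set of geometries, optimised at B3LYP-D3(BJ)/def2-SVP, serves both levels; a reaction energy is the difference between the separate, relaxed molecules of the two sides; electronic energies in the gas phase are used throughout. The reaction energy of this step is -57.4 kcal/mol at B3LYP/def2-SVP, -63.5 kcal/mol at B3LYP-D3(BJ)/def2-SVP: the reaction energy shifts by -6.1 kcal/mol. In this class, with 241 steps counted, the shift has a median of -5.2 kcal/mol, eight of ten from -6.5 kcal/mol to -4.5 kcal/mol; this step, one of those counted, lies inside that span. For a further step in this class, take 5.2 kcal/mol off its reaction energy at B3LYP/def2-SVP to estimate the one at B3LYP-D3(BJ)/def2-SVP, allowing 1.3 kcal/mol, as far as that span reaches from the median; the margin is on the shift between the two levels alone, not on how accurate either level is. Applied to this step, the rule turns -57.4 kcal/mol into -62.6 kcal/mol (less 5.2 kcal/mol), against -63.5 kcal/mol at B3LYP-D3(BJ)/def2-SVP, a gap of 0.9 kcal/mol, inside the margin.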